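`COC(=O)[N:2]=[N+:1]=[N-:6].C[CH:9]=[CH2:4]>>COC(=O)[N:2]1[N:1]=[N:6][C@H:9](C)[CH2:4]1`

`COC(=O)[N:2]=[N+:1]=[N-:6].COC[CH:9]=[CH2:4]>>COC[C@@H:9]1[N:6]=[N:1][N:2](C(=O)OC)[CH2:4]1`

Taken from left to right as drawn, each of the two reactions is a 1,3-dipolar cycloaddition of an azide to an alkene.

The methyl member and the methoxymethyl member start from the same azide, which carries the ester group on N2, and in both the partner is a terminal alkene whose methylene end, C4, is doubly bonded to C9. On the left-hand side of each reaction stand these two separate molecules, with a formal positive charge on N1 and a formal negative charge on N6. On the right-hand side stands a single molecule built around a five-membered ring of N2, N1, N6, C9 and C4, and the formal charges are gone. This ring holds two bonds that the left-hand side lacks: N2-C4 and N6-C9. N2-N1 drops to a single bond, and so does C4-C9. The one group that differs stands on C9: a methyl group in the methyl member, a methoxymethyl group in the methoxymethyl member. On the left-hand side C9 is an alkene carbon; on the right-hand side it is a ring carbon bonded to N6 and C4. On both sides the group sits directly on this atom, whose bonds change, and a methylene carbon separates the ether oxygen of the methoxymethyl group from C9.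

Two reaction energies within 1.0 kcal/mol of each other are too close to call; otherwise the more negative one is named as the lower; one definition serves both members: right-hand side less left-hand side, taken between the separate, relaxed molecules of the two sides; the four reaction energies are electronic energies, computed for the gas phase; reactants and products keep the structures optimised at B3LYP-D3(BJ)/def2-SVP, at whichever level their energy is computed. At B3LYP/def2-SVP the methyl member shows a reaction energy of -25.0 kcal/mol, the methoxymethyl member one of -26.0 kcal/mol; the two differ by 1.0 kcal/mol: too close to call. The reaction energies at B3LYP-D3(BJ)/def2-SVP are -30.3 kcal/mol (the methyl member) and -31.5 kcal/mol (the methoxymethyl member): a difference of 1.2 kcal/mol, and the methoxymethyl member lies lower. The difference, the methoxymethyl member's reaction energy less the methyl member's, is what a formal exchange would cost or give: the methoxymethyl member's reaction forwards together with the methyl member's backwards. Between B3LYP/def2-SVP and B3LYP-D3(BJ)/def2-SVP the shifts in reaction energy are -5.3 kcal/mol for the methyl member, -5.5 kcal/mol for the methoxymethyl member; the difference reads -1.0 kcal/mol at B3LYP/def2-SVP and -1.2 kcal/mol at B3LYP-D3(BJ)/def2-SVP and so changes by 0.2 kcal/mol. The count for this class covers 490 pairs built from 505 reactions: a pair's difference changes by a median of 0.7 kcal/mol, against 7.2 kcal/mol for a reaction energy alone, both as sizes; in eight pairs out of ten the change is 1.2 kcal/mol or less; a lower member can be named at B3LYP/def2-SVP in 353 pairs: at B3LYP-D3(BJ)/def2-SVP the same member is lower in 310, the other in none, and the call is too close in 43; the pairs counted for the class include this pair. For a pair of the class that was not counted, take the difference as it stands at B3LYP/def2-SVP and use that value at B3LYP-D3(BJ)/def2-SVP: eight pairs out of ten stay within 1.2 kcal/mol; the ranking is kept in 310 of 353 ranked pairs; a difference changes by 0.7 kcal/mol in the median, a reaction energy on its own shifts by 7.2 kcal/mol: at least twice as much; the counts compare one setting with the other and give no verdict on either level. The rule, applied to this pair, misses by 0.2 kcal/mol, within the 1.2 kcal/mol allowed; at B3LYP/def2-SVP no lower member can be named, while at B3LYP-D3(BJ)/def2-SVP the methoxymethyl member lies lower.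

How often such an estimate holds was counted on some computed cases of the class; for further cases it may hold less often.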